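Which bonds have to be made and broken in `CC(C)[C:4](=[CH2:9])[CH-:7][N+:8]#[C:6]C>>CC(C)[C:4]1=[CH:7][N:8]=[C:6](C)[CH2:9]1`, and what becomes of its barrier between two kinds of calculation?

As drawn, from left to right, this step is a 1,5-electrocyclisation of a C-vinyl nitrile ylide.

The one bond to be made is C6-C9. The bonds that have to give something up are the triple bond C6-N8, which is drawn as a double bond in the product, and the double bond C4-C9, which drops to a single bond. In return C7-C4 rises to a double bond. No bond is lost outright, and no atom leaves.

Now look at the reactant, an open molecule whose reacting part is a chain of five atoms: C9, C4, C7, N8 and C6, in that sequence. Its two ends are C9 and C6. C9 is a methylene end, joined by its double bond to C4. C4 also carries the isopropyl group and is singly bonded to C7. C7 bears one hydrogen and the formal negative charge. N8 bears the formal positive charge and stands between C7 and C6. C6 carries a methyl group and no hydrogen.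

The product is neutral and holds a five-membered ring, closed by the new bond C6-C9. C6 now bears its methyl group, C9 and a double bond to N8, while C4 bears the isopropyl group and a double bond to C7. No hydrogen changes its carbon: C9 keeps two and C7 keeps one.

On geometries from B3LYP-D3(BJ)/def2-SVP throughout: electronic energies in the gas phase, with barriers from the reactant at its lowest located minimum. This step's barrier is 13.9 kcal/mol at B3LYP-D3(BJ)/def2-SVP and 11.3 kcal/mol at ωB97M-V/def2-TZVP: it moves by -2.6 kcal/mol. The 65 steps of its class computed alike show -2.7 kcal/mol in the median for that change, eight of ten between -3.4 kcal/mol and -2.3 kcal/mol: this step lies inside that span. Add the class's median to a barrier at B3LYP-D3(BJ)/def2-SVP: in eight of ten or more of these steps the sum lay within 0.7 kcal/mol of the barrier at ωB97M-V/def2-TZVP; on a next step of the class allow for as much. This step's own sum, 11.2 kcal/mol, misses its barrier at ωB97M-V/def2-TZVP by 0.1 kcal/mol: within the allowance; without the median added the miss is 2.6 kcal/mol; this step is itself among the 65 steps counted.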